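Which bonds have to be made and broken in `C[C@H:1]1[C:4](=[O:3])[CH2:7][CH:6]=[C:5]1C1CC1>>C/[CH:1]=[C:5](\C1CC1)[CH:6]=[CH2:7].[C-:4]#[O+:3]`, and what does each reacting atom carry?

As drawn, from left to right, this step is a cheletropic loss of carbon monoxide from a cyclic ketone to a diene.

C1-C4 and C7-C4 are the two bonds that break, and they are the two ring bonds of the carbonyl carbon C4. No bond forms between atoms that were apart in the ketone; every other change is a change of order between atoms already joined.

Let us go round the ring of the ketone. It has five carbons, in the order C1, C4, C7, C6, C5, with C4 doubly bonded to O3 and C5 doubly bonded to C6. C1 is a stereocentre that carries a methyl group and one hydrogen, and it is bonded to C5 as well as to C4. C5 carries a cyclopropyl group, a three-membered ring that stands outside the five-membered ring and keeps all its bonds. C6 carries one hydrogen. C7 is a methylene carbon between C4 and C6.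

Now the changes of order. C1-C5 rises to a double bond. C6-C7 rises to a double bond. C5-C6 drops to a single bond. C4-O3 rises to a triple bond, and this pair of atoms departs as carbon monoxide, drawn with a formal negative charge on C4 and a formal positive charge on O3.

The five-membered ring is gone, and the open chain of the diene has C7 as its methylene end. C1 now bears the methyl group and one hydrogen on a double bond, and it is no longer a stereocentre. As drawn, the methyl group and the cyclopropyl group stand on the same side of C1-C5.

Both barriers count from the reactant at its lowest located minimum, at B3LYP-D3(BJ)/def2-SVP in the gas phase, with geometries and harmonic frequencies of that level; in this class one molecule passes through the saddle point. Vibrations keep half a quantum each even at absolute zero: the zero-point energy; its change on the way to the saddle point goes into the barrier. The barrier goes from 52.7 kcal/mol in electronic energy to 50.2 kcal/mol with zero-point energy: by -2.5 kcal/mol. In the 383 reactions counted for this class the median correction is -2.5 kcal/mol, four in five from -2.8 kcal/mol to -2.3 kcal/mol. Among these reactions a correction of -2.5 kcal/mol brought the electronic barrier to the one with zero-point energy, within a margin of 0.3 kcal/mol, in at least four cases in five. 52.7 kcal/mol less 2.5 kcal/mol leaves 50.2 kcal/mol; computed: 50.2 kcal/mol; the gap, 0.0 kcal/mol, lies inside the margin.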